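Which bonds have to be made and broken, between which labelled atoms, in the step `COC(=O)[C:6](C#N)=[N+:4]=[N-:7].C1CC[C:9](=[S:5])C1>>COC(=O)[C@:6]1(C#N)[N:4]=[N:7][C:9]2(CCCC2)[S:5]1`, and how does this step stand within its class?

As drawn, from left to right, this step is a 1,3-dipolar cycloaddition of a diazo compound to a thiocarbonyl group.

Two bonds have to be made: C6-S5 and N7-C9. C6-N4 drops to a single bond, and S5-C9 drops to a single bond. The product holds every atom of both reactants.

The molecule on the left is the diazo compound. Its carbon, C6, carries a methyl ester group and a cyano group and has no hydrogen. C6 is double-bonded to N4, which bears a formal positive charge, and N4 is double-bonded to the terminal atom N7, which bears a formal negative charge. The second reactant is a thioketone built on a cyclopentane ring of five carbons: the ring carbon C9 carries a double bond to the sulfur atom S5 and stands between two methylene groups.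

On the right stands a single molecule with no formal charge on any atom. Its new ring has five atoms, running C6, N4, N7, C9, S5, with a double bond between N4 and N7. C6 bears four different groups: the ester group, the cyano group, N4 and S5. It is drawn with one defined configuration. C9 bears S5, N7 and two methylene carbons of the original carbocycle, so it is a spiro atom shared by two five-membered rings.

Both levels are run on one set of geometries, from B3LYP-D3(BJ)/def2-SVP; the comparison is of electronic energies in the gas phase; each reaction energy is taken between the separate, relaxed molecules of the two sides. From M06-2X/def2-TZVP to ωB97M-V/def2-TZVP this step's reaction energy goes from -17.3 kcal/mol to -21.5 kcal/mol; that is a shift of -4.2 kcal/mol. Among the 71 steps counted for this class, the same change of level shifts the reaction energy by -3.3 kcal/mol in the median, by -4.0 kcal/mol to -2.6 kcal/mol in eight of ten; this step is among those counted and lies under that span. For a further step of this class, its reaction energy at M06-2X/def2-TZVP less 3.3 kcal/mol stands for the one at ωB97M-V/def2-TZVP, give or take 0.7 kcal/mol, as far as that span reaches from the median; it is the shift's spread that the margin measures: how near either level comes to the true value is another matter. Worked on this step, -17.3 kcal/mol less 3.3 kcal/mol makes -20.6 kcal/mol; the calculation at ωB97M-V/def2-TZVP has -21.5 kcal/mol; the difference, 0.9 kcal/mol, is outside the margin.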